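Methylene groups stand at two of the reacting carbons and a substituted benzene ring at the third in the reaction `[CH2:1]=[O+:9][O-:8].COc1ccccc1[CH:6]=[CH2:2]>>COc1ccccc1[C@@H:6]1[CH2:1][O:9][O:8][CH2:2]1`. The step drawn here, read from left to right, is a 1,3-dipolar cycloaddition of a carbonyl oxide to an alkene. The carbonyl oxide `[CH2:1]=[O+:9][O-:8]` is a chain of three heavy atoms: C1 carries two hydrogens and a double bond to O9, O9 bears the formal positive charge, and the terminal O8 bears the formal negative charge. The alkene partner `COc1ccccc1[CH:6]=[CH2:2]` is ortho-methoxystyrene. Its C6 carries one hydrogen and the aryl ring, its C2 is a methylene end joined to C6 by the double bond, and the methoxy group stands on the ring carbon adjacent to the one bonded to C6. The product `COc1ccccc1[C@@H:6]1[CH2:1][O:9][O:8][CH2:2]1` is a neutral five-membered ring of three carbons and two adjacent oxygens. Two bonds are new on the product side: C1-C6 joins the carbon of the carbonyl oxide to the aryl-bearing alkene carbon, and O8-C2 joins the terminal oxygen to the methylene end of the alkene. No sigma bond breaks as drawn: C1-O9 drops to a single bond, and C6-C2 drops to a single bond. The formal charges on O9 and O8 are gone on the product side. C6 is drawn there with a stereo mark, but it is not a stereocentre: only the atom labels tell its two ring arms apart. Each reaction energy is the difference between the separate, relaxed molecules of the two sides: what the product side has, less what the reactant side has; throughout this class two molecules become one; the level is B3LYP-D3(BJ)/def2-SVP in the gas phase, for geometries and harmonic frequencies too; 298.15 K, every species an ideal gas at 1 atm. This step has an electronic reaction energy of -65.2 kcal/mol; in free energy it stands at -46.7 kcal/mol: a correction of +18.5 kcal/mol. Two molecules end as one, so free motion has turned into vibration: the entropy term alone comes to +14.4 kcal/mol; zero-point energy and thermal enthalpy make up the other +4.1 kcal/mol of the correction. Whatever the class, over 22,021 computed steps in which two molecules become one, the largest with 28 non-hydrogen atoms, the median correction is +18.1 kcal/mol, four in five from +16.1 kcal/mol to +19.7 kcal/mol; for a similar step of a class not counted here: add 18.1 kcal/mol to its electronic reaction energy; margin 2.0 kcal/mol. That count is mostly of cycloadditions, though, and a whole class of any kind can lie outside its margin, often at about 15 kcal/mol. For the 241 steps counted in this class alone the correction has a median of +17.9 kcal/mol and spans +17.2 kcal/mol to +18.6 kcal/mol in four cases of five; the step told here stands inside that range. The finer rule puts the reaction energy in free energy of a further step of the class at its electronic reaction energy plus 17.9 kcal/mol, margin 0.7 kcal/mol, as far as that range reaches from the median; the two margins come from how far the corrections scatter; the error of the level itself is in neither. This step by the coarser rule: -47.1 kcal/mol, against -46.7 kcal/mol from the calculation, a gap of 0.4 kcal/mol, inside that rule's margin of 2.0 kcal/mol. Worked with the class's median, -65.2 kcal/mol plus 17.9 kcal/mol comes to -47.3 kcal/mol, 0.6 kcal/mol from the computed -46.7 kcal/mol, inside the class's margin of 0.7 kcal/mol; the nearer estimate is the coarser one.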